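Start with what sits around the reacting atoms in the drawing: `C[C:1]([O:5][CH2:3][C:4](C1CCCC1)=[CH2:2])=[S:8]>>C[C:1](=[O:5])[S:8][CH2:2][C:4](C1CCCC1)=[CH2:3]`. C1 carries a methyl group, a double bond to S8 and a single bond to O5. O5 is tied to the methylene carbon C3, and C3 is joined to C4. C4 bears the cyclopentyl ring and holds the terminal methylene carbon C2 by a double bond. So S8 at one end of the chain and C2 at the other are the two atoms that have to meet.

As drawn, from left to right, this step is a concerted [3,3] rearrangement of an O-allylic thiono compound to the S-allylic thiolo compound.

On paper, S8-C2 forms and O5-C3 breaks. C1-O5 rises to a double bond and C3-C4 rises to a double bond, while S8-C1 drops to a single bond and C4-C2 drops to a single bond.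

From these structures the forecaster expected one pericyclic shift, a single stage with no intermediate. The forecaster reasoned that the bond to oxygen would break more readily than the bond to sulfur would form, so O5-C3 should go ahead of S8-C2. The forecaster argued that trading a carbon-sulfur double bond and a carbon-oxygen single bond for a carbon-oxygen double bond and a carbon-sulfur single bond would give a strong push, so the transition state should come early and look like the reactant. The forecaster judged that the barrier should be typical of allylic shifts of this sort, and that the group on C4 would trim it slightly.

Now the calculation. For everything that comes next, unless something else is named, an energy here is an electronic energy at B3LYP-D3(BJ)/def2-SVP in the gas phase, and a barrier is counted from the minimum at the reactant end of the path, and the bond orders are of Wiberg's kind, in the IAO basis.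

Does the path run in a single go? The blind forecast that the path would run in one stage holds: the path has a single stage.

The two bonds to watch are S8-C2 and O5-C3. 26% into the stretch of the path in which the bonds change, the electronic energy at B3LYP-D3(BJ)/def2-SVP in the gas phase stands at 27.8 kcal/mol above the minimum at the reactant end of the path; S8-C2 is 2.67 Å long (bond order 0.20), O5-C3 is 1.83 Å long (0.53).

Where does the transition state lie? The transition state comes at 33% of the stretch of the path in which the bonds change. The blind forecast that the transition state would be early does not hold: the two forming and breaking bonds have made 40% of their change in bond order at the transition state, on average: by that measure (under 40% early, over 60% late) it is central; where it lies on the way, in per cent of the stretch, is another measure.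

Do O5-C3 and S8-C2 move together or one after the other? The blind forecast that O5-C3 would change before S8-C2 along the path holds: along the path S8-C2 lags behind O5-C3. In terms of the stretch itself, O5-C3 reaches half of its change at 31% of the stretch of the path in which the bonds change, and S8-C2 reaches half of its change at 50% of that stretch.

How high is the barrier? The calculation gives a barrier in electronic energy above the minimum at the reactant end of the path at ωB97M-V/def2-TZVP//B3LYP-D3(BJ)/def2-SVP in the gas phase that comes to 33.2 kcal/mol. Beside that stands a barrier in electronic energy above the minimum at the reactant end of the path at B3LYP-D3(BJ)/def2-SVP in the gas phase that comes to 28.4 kcal/mol. The blind forecast of 25.0 kcal/mol for the barrier in electronic energy above the minimum at the reactant end of the path at B3LYP-D3(BJ)/def2-SVP in the gas phase was 3.4 kcal/mol too low.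

Then S8-C2 and O5-C3 once again: 73% into the stretch of the path in which the bonds change, the electronic energy at B3LYP-D3(BJ)/def2-SVP in the gas phase stands at 16.1 kcal/mol above the minimum at the reactant end of the path; S8-C2 is 2.24 Å long (bond order 0.72), O5-C3 is 2.35 Å long (0.08).

The point at 73% of that stretch is not the path's end: its energy stands 27.5 kcal/mol above the minimum at the product end of the path. The step has a -11.4 kcal/mol reaction energy in electronic energy between the minima at the two ends of the path at B3LYP-D3(BJ)/def2-SVP in the gas phase.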